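`O=[S:8]1(=O)[CH2:2][CH:5]=[CH:9][CH:4]=[C:1](Br)[CH2:7]1`

In the seven-membered ring of the reactant, sulfur S8 carries two oxo oxygens, and its two ring bonds run to the methylene carbons C2 and C7. C2 is also bonded to C5, a carbon of the ring double bond C5-C9. C7 is also bonded to C1, which bears the bromine atom and stands in the second ring double bond, C4-C1. The single bond C9-C4 links these two double bonds. The reaction as drawn is `O=[S:8]1(=O)[CH2:2][CH:5]=[CH:9][CH:4]=[C:1](Br)[CH2:7]1>>O=[S:8]=O.Br[C:1](/[CH:4]=[CH:9]\[CH:5]=[CH2:2])=[CH2:7]`. As drawn, from left to right, this step is a cheletropic loss of sulfur dioxide from a 2,7-dihydrothiepine 1,1-dioxide to a hexa-1,3,5-triene whose middle double bond is cis along the chain. Two bonds break, C2-S8 and C7-S8, and S8 departs with its two oxygens as sulfur dioxide, `O=S=O`. The six carbons of the ring remain as the open chain of `[CH2:2]=[CH:5]/[CH:9]=[CH:4]\[C:1](=[CH2:7])Br`. In that chain, C2-C5, C9-C4 and C1-C7 each rise to a double bond, and C5-C9 and C4-C1 each drop to a single bond. C2 and C7 are now methylene ends, each bonded to two hydrogens and one carbon, and C1 bears the bromine atom beside the methylene end C7. Both barriers are electronic energies in the gas phase, counted from the reactant at its lowest located minimum, on geometries from B3LYP-D3(BJ)/def2-SVP. From M06-2X/def2-TZVP to ωB97M-V/def2-TZVP this step's barrier goes from 33.5 kcal/mol to 36.2 kcal/mol: by +2.7 kcal/mol. Its class, 109 steps computed alike, has a median of +2.7 kcal/mol for that change, with eight of ten from +2.5 kcal/mol to +3.0 kcal/mol: this step lies inside that span. For a next step of this class computed alike, add the class's median to its barrier at M06-2X/def2-TZVP and allow 0.3 kcal/mol either way for the barrier at ωB97M-V/def2-TZVP: in the class itself that held for eight of ten or more of the steps. If nothing is added, this step's barrier at M06-2X/def2-TZVP is 2.7 kcal/mol off the one at ωB97M-V/def2-TZVP; adding the median gives 36.2 kcal/mol and leaves 0.0 kcal/mol: within the allowance. This step belongs to the 109 steps counted.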